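Before any energy, look at what sits on and next to the reacting atoms. One partner stays the same in all four members, the nitrone `COC(=O)C[N+:5](=[CH2:4])[O-:7]`. Its N5 carries O7, the methylene end C4 and a methylene that bears the ester group. N5 has the formal plus charge and O7 the formal minus charge. The ester group touches no reacting atom directly: it stands one methylene away from N5.

The other partner is a terminal alkene, for instance `C[Se][CH:1]=[CH2:8]`. C8 is a bare methylene end, and C1 holds the group that varies.

What do these two molecules do to each other? Here is the reaction as drawn for the methylseleno member: `COC(=O)C[N+:5](=[CH2:4])[O-:7].C[Se][CH:1]=[CH2:8]>>COC(=O)C[N:5]1[CH2:4][CH2:8][C@H:1]([Se]C)[O:7]1`. Two bonds form, C4-C8 and O7-C1. C4-N5 drops to a single bond, and so does C8-C1. The result is a ring of five atoms, with N5 and O7 next to each other and C8 between C4 and C1. The product carries the varied group on C1, the carbon that now also bears O7, as you can see in `COC(=O)CN1CC[C@H]([Se]C)O1`.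

So where do the members differ? In one place only, the group on C1, which stands directly on a reacting atom. You have `[CH2:8]=[CH:1][Se]C` for methylseleno, `[CH2:8]=[CH:1]C` for methyl, `[CH2:8]=[CH:1]OC` for methoxy and `[CH2:8]=[CH:1]C(F)(F)F` for trifluoromethyl. Sort them by the atom that is bound to C1 and you get two pairs. Methylseleno reaches C1 through selenium and methoxy through oxygen, while methyl and trifluoromethyl both reach it through carbon.

What would you forecast from the drawings alone? A forecaster tried exactly that. The forecaster reasoned that the ester group would make the nitrone electrophilic and that the alkene's filled orbital would meet the nitrone's empty one. A methoxy group on C1 should raise that filled orbital strongly and should stabilize positive charge at C1. The forecaster expected the methoxy member to have the lowest barrier. Selenium should donate in the same sense but more weakly, so the methylseleno member was expected to come second. The trifluoromethyl group should lower the alkene's orbitals and should destabilize positive charge at C1, so the forecaster expected that member to come third. The methyl group should be only a weak donor, so the forecaster expected the methyl member to have the highest barrier.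

Now to the energies, and you need their convention: unless something else is named, barriers are counted from the separated molecules and given in electronic energy, in the gas phase, at ωB97M-V/def2-TZVP//B3LYP-D3(BJ)/def2-SVP. Each member's transition state is the endo one; the exo paths are not compared here.

How high are the four barriers? The blind forecast that the barriers would rise in the order the methoxy member, the methylseleno member, the trifluoromethyl member and the methyl member holds as far as the calculation tells them apart: in rising order of the barrier in electronic energy above the separated molecules at ωB97M-V/def2-TZVP//B3LYP-D3(BJ)/def2-SVP in the gas phase: the trifluoromethyl member, 8.6 kcal/mol, and the methoxy member, 9.0 kcal/mol, and the methylseleno member, 9.5 kcal/mol, about the same; the methyl member, 12.1 kcal/mol. Across the four members, the calculation spans a range of 3.5 kcal/mol between the lowest and the highest value of the barrier in electronic energy above the separated molecules at ωB97M-V/def2-TZVP//B3LYP-D3(BJ)/def2-SVP in the gas phase in the series.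

What else changes from one member to the next? Start with the reaction energy. In rising order of the reaction energy in electronic energy between the separate, relaxed molecules of the two sides at ωB97M-V/def2-TZVP//B3LYP-D3(BJ)/def2-SVP in the gas phase: the methoxy member, -42.5 kcal/mol; the methyl member, -38.3 kcal/mol, and the methylseleno member, -38.0 kcal/mol, and the trifluoromethyl member, -38.0 kcal/mol, about the same.

Next question: how far have the new bonds come at the transition state? One definition is needed for that: by bond order is meant the Wiberg bond order in the IAO basis, at B3LYP-D3(BJ)/def2-SVP. The transition state is early in all four members.

Take the two new bonds one by one, beginning with oxygen on C1: C4-C8 has made 41% of its change in bond order at the transition state of the methoxy member, and O7-C1 has made 27% of its change in bond order. Now put selenium on C1: C4-C8 has made 43% of its change in bond order at the transition state of the methylseleno member, and O7-C1 has made 30% of its change in bond order.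

What about the pair with carbon on C1? C4-C8 has made 39% of its change in bond order at the transition state of the methyl member, and O7-C1 has made 33% of its change in bond order. Its partner gives this: C4-C8 has made 41% of its change in bond order at the transition state of the trifluoromethyl member, and O7-C1 has made 31% of its change in bond order.

You can also treat the two bonds as one pair and set the members side by side. With the heteroatoms on C1, on average the two forming bonds stand at 34% of their change in bond order at the transition state of the methoxy member, and on average the two forming bonds stand at 36% of their change in bond order at the transition state of the methylseleno member. With carbon on C1, on average the two forming bonds stand at 36% of their change in bond order at the transition state of the methyl member, and on average the two forming bonds stand at 36% of their change in bond order at the transition state of the trifluoromethyl member.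

One last quantity remains: how evenly do the two bonds change? Keep the same two pairs in mind. With oxygen and selenium on C1, the calculation shows a synchronicity of 0.79 at the transition state of the methoxy member and a synchronicity of 0.81 at the transition state of the methylseleno member. With carbon on C1, you find a synchronicity of 0.86 at the transition state of the trifluoromethyl member and a synchronicity of 0.92 at the transition state of the methyl member.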